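`C[C:9]1=[CH:1][O:4][C:6]1=O`

The bonds change within four atoms, C9, C1, O4 and C6, and at the saddle point these reacting atoms form a ring of four. In the labelled reactant `C[C:9]1=[CH:1][O:4][C:6]1=O` C9 carries a methyl group and is joined to C1 by a double bond. C1 bears a hydrogen and is bonded to O4, O4 is bonded to C6, and C6 carries a carbonyl oxygen outside the ring and is bonded back to C9.

The products are `[CH:1]#[C:9]C` and `O=[C:6]=[O:4]`. To reach them, two ring bonds on opposite sides must go: C6-C9 breaks and C1-O4 breaks. The two bonds that stay hold the fragments. C9-C1, drawn double in the reactant, is drawn triple in the alkyne. C6-O4, drawn single in the reactant, rises to a double bond in carbon dioxide. One molecule thus splits into two, and no atom outside these four changes its partners.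

The saddle point and the minima on both sides of it were optimised at a single level; every other level enters as a single point on those structures. As convention, the level is B3LYP-D3(BJ)/def2-SVP in the gas phase and the energies are given in electronic energy, unless something else is named; a barrier is counted from the minimum at the reactant end of the path.

Two questions are open. How high is the barrier for this cleavage? By how much does the number differ when the energies are taken at each of the other three levels?

The shifts come ahead of the barriers, beginning with the level that keeps the basis set of the optimisation. For this saddle point, going from B3LYP-D3(BJ)/def2-SVP to B3LYP/def2-SVP//B3LYP-D3(BJ)/def2-SVP, in electronic energy in the gas phase, moves the barrier, counted from the minimum at the reactant end of the path, by 0.8 kcal/mol, which counts as about the same. The remaining two levels share another basis set. For the one, going from B3LYP-D3(BJ)/def2-SVP to M06-2X/def2-TZVP//B3LYP-D3(BJ)/def2-SVP, in electronic energy in the gas phase, raises the barrier, counted from the minimum at the reactant end of the path, by 4.2 kcal/mol. For the other, going from B3LYP-D3(BJ)/def2-SVP to ωB97M-V/def2-TZVP//B3LYP-D3(BJ)/def2-SVP, in electronic energy in the gas phase, raises the barrier, counted from the minimum at the reactant end of the path, by 2.7 kcal/mol.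

The barriers themselves are taken in the same order. At the level of the optimisation the calculation finds a 40.3 kcal/mol barrier in electronic energy above the minimum at the reactant end of the path at B3LYP-D3(BJ)/def2-SVP in the gas phase. The single point in the same basis set yields a 41.1 kcal/mol barrier in electronic energy above the minimum at the reactant end of the path at B3LYP/def2-SVP//B3LYP-D3(BJ)/def2-SVP in the gas phase. Next stands a 44.5 kcal/mol barrier in electronic energy above the minimum at the reactant end of the path at M06-2X/def2-TZVP//B3LYP-D3(BJ)/def2-SVP in the gas phase. The list of barriers closes with a 43.0 kcal/mol barrier in electronic energy above the minimum at the reactant end of the path at ωB97M-V/def2-TZVP//B3LYP-D3(BJ)/def2-SVP in the gas phase.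

What does the step release or cost between its two end minima? The optimisation level has a -15.5 kcal/mol reaction energy in electronic energy between the minima at the two ends of the path at B3LYP-D3(BJ)/def2-SVP in the gas phase. Its companion in the same basis set has a -15.8 kcal/mol reaction energy in electronic energy between the minima at the two ends of the path at B3LYP/def2-SVP//B3LYP-D3(BJ)/def2-SVP in the gas phase. The third value is a -17.2 kcal/mol reaction energy in electronic energy between the minima at the two ends of the path at M06-2X/def2-TZVP//B3LYP-D3(BJ)/def2-SVP in the gas phase. The fourth is a -15.4 kcal/mol reaction energy in electronic energy between the minima at the two ends of the path at ωB97M-V/def2-TZVP//B3LYP-D3(BJ)/def2-SVP in the gas phase.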